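`O=[C:9]=[C:2](C(F)(F)F)C(F)(F)F.[CH:1]#[CH:7]`

Two trifluoromethyl groups sit on C2, the carbon next to C9 of the ketene, and a single hydrogen sits on each of C1 and C7 of the alkyne: `O=[C:9]=[C:2](C(F)(F)F)C(F)(F)F.[CH:1]#[CH:7]>>O=[C:9]1[C:2](C(F)(F)F)(C(F)(F)F)[CH:7]=[CH:1]1`. The step drawn here, read from left to right, is a [2+2] cycloaddition of a ketene with an alkyne to a cyclobutenone. The left side holds two separate molecules. In the ketene, C9 stands between the oxygen and C2, with a double bond to each. The alkyne is acetylene itself, its two carbons C1 and C7 joined by the triple bond C1-C7. The right side holds one molecule, `O=[C:9]1[CH:1]=[CH:7][C:2]1(C(F)(F)F)C(F)(F)F`, built on a four-membered carbon ring that carries a carbonyl group. Two bonds are new on the product side: C2-C7 forms and C9-C1 forms. No bond between two atoms of the left side is gone from the product. C2-C9 drops to a single bond, and C1-C7 is drawn double in the product. C2 has four carbon neighbours in the product: C9, C7 and the two trifluoromethyl carbons. C9 has C1, C2 and the oxygen as neighbours. Each reaction energy is taken between the separate, relaxed molecules of the two sides; the geometries come from B3LYP-D3(BJ)/def2-SVP and stay the same at both levels; the comparison is of electronic energies in the gas phase. At B3LYP/def2-SVP this step's reaction energy is -40.4 kcal/mol; at B3LYP-D3(BJ)/def2-SVP it is -45.4 kcal/mol; the shift is -5.0 kcal/mol. Within the class, over 76 counted steps, the same change of level shifts the reaction energy by -5.5 kcal/mol in the median, by -7.5 kcal/mol to -4.1 kcal/mol in eight of ten; this step is among those counted and lies inside that span. On a further step of the class, the reaction energy at B3LYP-D3(BJ)/def2-SVP is estimated as the one at B3LYP/def2-SVP less 5.5 kcal/mol, give or take 2.0 kcal/mol, as far as that span reaches from the median; such a margin covers the move from one level to the other and says nothing of the error left at the second. Applied to this step, the rule turns -40.4 kcal/mol into -45.9 kcal/mol (less 5.5 kcal/mol); the value computed at B3LYP-D3(BJ)/def2-SVP is -45.4 kcal/mol; the difference, 0.5 kcal/mol, is inside the margin.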